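`CO[C:9]1=[C:4](C(F)(F)F)[C@H:7]2CC[C@@H:8]1[C:2]2=[O:5]`

Two bonds have to break, C7-C2 and C8-C2, in the reaction as drawn: `CO[C:9]1=[C:4](C(F)(F)F)[C@H:7]2CC[C@@H:8]1[C:2]2=[O:5]>>CO[C:9]1=[CH:8]CC[CH:7]=[C:4]1C(F)(F)F.[C-:2]#[O+:5]`. As drawn, from left to right, this step is a cheletropic loss of carbon monoxide from a cyclic ketone to a diene. The reactant `CO[C:9]1=[C:4](C(F)(F)F)[C@H:7]2CC[C@@H:8]1[C:2]2=[O:5]` is a bicyclic ketone: a six-membered carbon ring runs through C9, C4, C7, two methylene groups and C8, and the carbonyl carbon C2 spans C7 and C8 as a bridge of one atom. O5 is double-bonded to C2. C7 and C8 are the two bridgeheads, and each bears one hydrogen. C4 and C9 share the ring double bond of the ketone; C4 carries the trifluoromethyl group and C9 the methoxy group. Two molecules stand on the product side. One, `CO[C:9]1=[CH:8]CC[CH:7]=[C:4]1C(F)(F)F`, is the six-membered ring with its bridge gone. In it, C7-C4 rises to a double bond and C9-C8 rises to a double bond, while C4-C9 drops to a single bond between them. The other, `[C-:2]#[O+:5]`, is carbon monoxide, made of C2 and O5 alone, drawn with a triple bond, a formal negative charge on C2 and a formal positive charge on O5. The energies are electronic, in the gas phase; only the level of the energy changes: the geometries are those of B3LYP-D3(BJ)/def2-SVP; by reaction energy is meant the difference between the separate, relaxed molecules of the two sides. This step's reaction energy is 8.9 kcal/mol at B3LYP-D3(BJ)/def2-SVP and 3.1 kcal/mol at B3LYP-D3(BJ)/def2-TZVP: a shift of -5.8 kcal/mol. Over 454 counted steps of this class, shifts run from -6.9 kcal/mol to -5.6 kcal/mol in eight cases of ten, with a median of -6.3 kcal/mol; this step is among those counted and lies inside that span. With a further step of this class in hand, take 6.3 kcal/mol off the value at B3LYP-D3(BJ)/def2-SVP, and the result estimates its reaction energy at B3LYP-D3(BJ)/def2-TZVP, give or take 0.7 kcal/mol, as far as that span reaches from the median; the margin is on the shift between the two levels alone, not on how accurate either level is. Worked on this step, 8.9 kcal/mol less 6.3 kcal/mol makes 2.6 kcal/mol, against 3.1 kcal/mol at B3LYP-D3(BJ)/def2-TZVP, 0.5 kcal/mol away, inside the margin.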